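Look at the two molecules before anything else. The diene `CS[c:1]1[cH:8][cH:2][cH:7]o1` is a five-membered ring holding one oxygen, and C1, next to that oxygen, carries a methylthio group, while C7 on the other side of the oxygen carries only hydrogen. The partner `[CH2:9]=[CH:5]C(=O)C(F)(F)F` has a methylene end, C9, and next to it C5, which bears the ketone with its trifluoromethyl group. What must happen? C1-C9 forms and C7-C5 forms, and the product is `CS[C@]12C=C[C@H](O1)[C@H](C(=O)C(F)(F)F)C2`. At the saddle point the reacting atoms make a ring of six atoms, in the exo shape, with the ketone's carbonyl group s-cis to the reacting double bond beside it.

How high would you put the climb with no computer at hand? The forecaster reasoned that the methylthio group feeds electron density into the ring and that the trifluoromethyl ketone activates the alkene, a pairing that should ease the reaction. It reasoned also that the ring gives up its special stabilisation, and it thought the s-cis form of the enone would cost a small extra price. For the reaction energy, the forecaster argued that turning two pi bonds into two sigma bonds should release energy, and that the loss of ring stabilisation and the bridged skeleton would take part of it back.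

Now the convention: what follows is electronic energy at ωB97M-V/def2-TZVP on geometries from B3LYP-D3(BJ)/def2-SVP in the gas phase wherever nothing else is named, with each barrier counted from the separated molecules. For the saddle point you get a 14.8 kcal/mol barrier in electronic energy above the separated molecules at ωB97M-V/def2-TZVP//B3LYP-D3(BJ)/def2-SVP in the gas phase. On the height, the blind forecast of 18.0 kcal/mol for the barrier in electronic energy above the separated molecules at ωB97M-V/def2-TZVP//B3LYP-D3(BJ)/def2-SVP in the gas phase was 3.2 kcal/mol too high. The blind forecast of -14.0 kcal/mol for the reaction energy in electronic energy between the separate, relaxed molecules of the two sides at ωB97M-V/def2-TZVP//B3LYP-D3(BJ)/def2-SVP in the gas phase was 0.5 kcal/mol too high, which counts as a hit.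

What does the same saddle point give in other kinds of energy? Next in line is a 16.3 kcal/mol barrier in electronic energy with zero-point energy above the separated molecules at ωB97M-V/def2-TZVP//B3LYP-D3(BJ)/def2-SVP in the gas phase, then a 15.5 kcal/mol barrier in enthalpy above the separated molecules at ωB97M-V/def2-TZVP//B3LYP-D3(BJ)/def2-SVP in the gas phase. After that comes a 30.5 kcal/mol barrier in free energy (harmonic, 1 atm) above the separated molecules at ωB97M-V/def2-TZVP//B3LYP-D3(BJ)/def2-SVP in the gas phase. What is the treatment of low modes after Grimme? Each vibration's entropy is placed between that of a harmonic oscillator and that of a free rotor, closer to the rotor the softer the vibration, while zero-point energy and enthalpy stay harmonic. With it you find a 30.9 kcal/mol barrier in free energy (low modes after Grimme, 1 atm) above the separated molecules at ωB97M-V/def2-TZVP//B3LYP-D3(BJ)/def2-SVP in the gas phase, and at the other standard state a 29.0 kcal/mol barrier in free energy (low modes after Grimme, 1 M) above the separated molecules at ωB97M-V/def2-TZVP//B3LYP-D3(BJ)/def2-SVP in the gas phase.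

What of other levels? Here with the saddle point and the minima on both sides kept as optimised at B3LYP-D3(BJ)/def2-SVP, the barrier in electronic energy above the separated molecules in the gas phase comes to 9.5 kcal/mol at B3LYP-D3(BJ)/def2-SVP, 11.7 kcal/mol at M06-2X/6-311+G(d,p), 14.4 kcal/mol at ωB97X-D/6-311+G(d,p), 17.3 kcal/mol at ωB97X-D/def2-TZVP and 14.8 kcal/mol at ωB97M-V/def2-TZVP. Finally the medium: going from the gas phase to the SMD (solvation model based on density) continuum model of acetonitrile at B3LYP-D3(BJ)/def2-SVP, in electronic energy, moves the barrier, counted from the separated molecules, by 0.7 kcal/mol, which counts as about the same, and going from the gas phase to the SMD (solvation model based on density) continuum model of toluene at B3LYP-D3(BJ)/def2-SVP, in electronic energy, moves the barrier, counted from the separated molecules, by 0.0 kcal/mol, which counts as about the same.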